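`COc1ccc([C:5]#[N+:4][S-:7])cc1.[CH:3]#[CH:2]`

Two bonds have to be made in this step, C5-C3 and S7-C2, and the drawn structures show none that has to be broken outright. The partners are `COc1ccc([C:5]#[N+:4][S-:7])cc1` and `[CH:3]#[CH:2]`. In the aryl partner, C5 carries the methoxyphenyl group and is triple-bonded to N4, which is bonded in turn to S7, with a formal positive charge on N4 and a formal negative charge on S7. In the other partner, C3 and C2 are the two carbons of a triple bond, each with its hydrogen. The ends of the aryl partner, C5 and S7, meet those two carbons. C5-N4 and C3-C2 stay in place as bonds, drawn triple on the left and as ring bonds on the right. The product `COc1ccc(-c2ccsn2)cc1` has a five-membered ring, and the methoxyphenyl group stays on it.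

The saddle point and the minima on both sides were optimised at B3LYP-D3(BJ)/def2-SVP in the gas phase, and every other level here is a single point on those structures. A barrier from a calculation is always a barrier at some level, and anyone planning a synthesis from such a number has to keep that in view. How high is this barrier at the level of the optimisation? What comes out at M06-2X/6-31G(d) and at PBE0-D3(BJ)/def2-TZVP? And how far apart are these figures?

For the energies that come next, unless something else is named, an energy here is an electronic energy at B3LYP-D3(BJ)/def2-SVP in the gas phase, and a barrier is counted from the separated molecules. The starting figure for this step is a 6.7 kcal/mol barrier in electronic energy above the separated molecules at B3LYP-D3(BJ)/def2-SVP in the gas phase. Taking the same structures to the first of the single points, the calculation arrives at a 10.5 kcal/mol barrier in electronic energy above the separated molecules at M06-2X/6-31G(d)//B3LYP-D3(BJ)/def2-SVP in the gas phase. The second single point gives a 7.4 kcal/mol barrier in electronic energy above the separated molecules at PBE0-D3(BJ)/def2-TZVP//B3LYP-D3(BJ)/def2-SVP in the gas phase.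

The same three levels can be asked about the other end of the step, where the ring stands finished. How much energy lies between the two sides? The starting figure here is a reaction energy in electronic energy between the separate, relaxed molecules of the two sides at B3LYP-D3(BJ)/def2-SVP in the gas phase that comes to -81.6 kcal/mol. The first single point yields a reaction energy in electronic energy between the separate, relaxed molecules of the two sides at M06-2X/6-31G(d)//B3LYP-D3(BJ)/def2-SVP in the gas phase that comes to -84.1 kcal/mol. The second one yields a reaction energy in electronic energy between the separate, relaxed molecules of the two sides at PBE0-D3(BJ)/def2-TZVP//B3LYP-D3(BJ)/def2-SVP in the gas phase that comes to -91.5 kcal/mol.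

What remains for the reader of a paper is the difference in the barrier itself, level by level, with the level of the optimisation as the reference. Set against B3LYP-D3(BJ)/def2-SVP, M06-2X/6-31G(d)//B3LYP-D3(BJ)/def2-SVP raises the barrier, counted from the separated molecules, by 3.8 kcal/mol, both in electronic energy in the gas phase. Taking the other single point in turn, set against B3LYP-D3(BJ)/def2-SVP, PBE0-D3(BJ)/def2-TZVP//B3LYP-D3(BJ)/def2-SVP moves the barrier, counted from the separated molecules, by 0.7 kcal/mol, which counts as about the same, both in electronic energy in the gas phase. Outside that comparison, ωB97M-V/def2-TZVP, which benchmarks usually find more accurate, gives this step a reaction energy of -87.1 kcal/mol on the same geometries.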